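A: Start from the drawn reactant, `FC(F)(F)O/[CH:6]=[CH:2]\[CH2:8][O:5][CH:1]=[CH2:4]`. O5 links the vinyl group C1, C4 to the methylene C8. C8 leads on to the alkene C2, C6, and C6 carries a trifluoromethoxy group, cis to C8 across that alkene.

B: Which bonds must change to reach `FC(F)(F)O[C@@H:6]([CH2:4][CH:1]=[O:5])[CH:2]=[CH2:8]`?

A: C4-C6 forms and O5-C8 breaks. C1-O5 rises to a double bond, as does C8-C2. C4-C1 drops to a single bond, and so does C2-C6. The reacting atoms make a ring of six atoms at the transition state, a chair.

B: What would one expect from the structures alone?

A: The forecaster reasoned that the oxygen on C6 could feed some electron density into the changing bonds, which should ease the shift. It thought that the fluorines would pull part of that back. The cis alkene was expected to put the substituent in a pseudoaxial place, at some cost. The forecaster concluded that the barrier should lie somewhat below that of the unsubstituted ether. For the reaction energy, the forecaster argued that trading a carbon-carbon double bond for a carbonyl should be strongly favourable, and that giving up the enol ether's conjugation would trim the release.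

B: Fix the convention before any value.

A: Here energies are given in electronic energy at ωB97M-V/def2-TZVP//B3LYP-D3(BJ)/def2-SVP in the gas phase, unless something else is named, and a barrier is counted from the reactant at its lowest located minimum. For this saddle point the calculation finds a barrier in electronic energy above the reactant at its lowest located minimum at ωB97M-V/def2-TZVP//B3LYP-D3(BJ)/def2-SVP in the gas phase that comes to 34.3 kcal/mol.

B: And against the estimate?

A: On the height of the climb, the blind forecast of 27.0 kcal/mol for the barrier in electronic energy above the reactant at its lowest located minimum at ωB97M-V/def2-TZVP//B3LYP-D3(BJ)/def2-SVP in the gas phase came out 7.3 kcal/mol too low. The blind forecast of -18.0 kcal/mol for the reaction energy in electronic energy between the separate, relaxed molecules of the two sides at ωB97M-V/def2-TZVP//B3LYP-D3(BJ)/def2-SVP in the gas phase came out 0.9 kcal/mol too low, which counts as a hit.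

B: That was bare electronic energy. What comes next?

A: Zero-point energy is the vibrational energy that a molecule keeps even in its lowest vibrational state. With it included, going from electronic energy to electronic energy with zero-point energy at B3LYP-D3(BJ)/def2-SVP in the gas phase lowers the barrier, counted from the reactant at its lowest located minimum, by 1.3 kcal/mol. Going from electronic energy to enthalpy at B3LYP-D3(BJ)/def2-SVP in the gas phase lowers the barrier, counted from the reactant at its lowest located minimum, by 1.9 kcal/mol.

B: And the free energy?

A: The harmonic treatment yields a barrier in free energy (harmonic, 1 atm) above the reactant at its lowest located minimum at ωB97M-V/def2-TZVP//B3LYP-D3(BJ)/def2-SVP in the gas phase that comes to 34.8 kcal/mol. With the other handling of the soft vibrations one obtains a barrier in free energy (low modes after Grimme, 1 atm) above the reactant at its lowest located minimum at ωB97M-V/def2-TZVP//B3LYP-D3(BJ)/def2-SVP in the gas phase that comes to 34.0 kcal/mol.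

B: Does the standard state matter?

A: With the other standard state the harmonic result is a barrier in free energy (harmonic, 1 M) above the reactant at its lowest located minimum at ωB97M-V/def2-TZVP//B3LYP-D3(BJ)/def2-SVP in the gas phase that comes to 34.8 kcal/mol.

B: From where else can one count?

A: From the other starting point the same saddle point has a barrier in electronic energy above the minimum at the reactant end of the path at ωB97M-V/def2-TZVP//B3LYP-D3(BJ)/def2-SVP in the gas phase that comes to 32.6 kcal/mol.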